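Bonds to make, read off `C[c:7]1oc(=O)[cH:2][cH:1][cH:8]1.CS[C:6]#[CH:9]>>CS[C:6]1=[CH:9][C@:7]2(C)OC(=O)[C@H:2]1[CH:1]=[CH:8]2`: C2-C6 and C7-C9, both new on the product side. The step drawn here, read from left to right, is a Diels-Alder reaction of a 2-pyrone with an alkyne. The pyrone `C[c:7]1[cH:8][cH:1][cH:2]c(=O)o1` is a six-membered ring with one ring oxygen and a carbonyl group next to that oxygen. Its carbon chain runs C7, C8, C1, C2, drawn with double bonds between C7 and C8 and between C1 and C2. C7 carries a methyl group and the ring oxygen; C2 carries a hydrogen and the carbonyl carbon. The alkyne `[CH:9]#[C:6]SC` is terminal: C9 carries a hydrogen, and C6 carries the sulfur of a methylthio group. Note for later: the drawing breaks no connection between atoms. C2-C1 drops to a single bond, and so does C8-C7. C1-C8 rises to a double bond. C6-C9, triple in the alkyne, is a double bond in the product `CS[C:6]1=[CH:9][C@@:7]2(C)[CH:8]=[CH:1][C@@H:2]1C(=O)O2`. That product is bicyclic, with C2 and C7 as bridgeheads joined by three two-atom bridges: C1 and C8, C6 and C9, and the carbonyl carbon with the ring oxygen. C7 now has the methyl carbon, the ring oxygen, C8 and C9 as neighbours; C2 has its hydrogen, the carbonyl carbon, C1 and C6.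

A reaction energy is the difference between the separate, relaxed molecules of the two sides; only the level of the energy changes: the geometries are those of B3LYP-D3(BJ)/def2-SVP; the energies are electronic, in the gas phase. From B3LYP/def2-SVP to B3LYP-D3(BJ)/def2-SVP this step's reaction energy goes from -28.7 kcal/mol to -38.2 kcal/mol; that is a shift of -9.5 kcal/mol. Among the 389 steps counted for this class, the median shift is -9.0 kcal/mol and eight of ten fall between -10.6 kcal/mol and -7.8 kcal/mol; this step is among those counted and lies inside that span. For a further step of this class, the reaction energy at B3LYP-D3(BJ)/def2-SVP is estimated as the one at B3LYP/def2-SVP less 9.0 kcal/mol, give or take 1.6 kcal/mol, as far as that span reaches from the median; such a margin covers the move from one level to the other and says nothing of the error left at the second. For this step the rule yields -28.7 kcal/mol less 9.0 kcal/mol, that is -37.7 kcal/mol, against -38.2 kcal/mol at B3LYP-D3(BJ)/def2-SVP, 0.5 kcal/mol away, inside the margin.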